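I start with what is drawn. The azide is `N#CC[N:5]=[N+:3]=[N-:7]`. The alkyne is `COc1cccc([C:8]#[C:6]C)c1`. N5 carries the cyanomethyl group. N3 is the central nitrogen, and N7 is the bare terminal one. On the alkyne, C6 carries a methyl group. C8 carries the aryl ring, with its methoxy group meta to the alkyne.

Either end of the azide can meet either alkyne carbon. That gives a fork, and I write out each branch. Path 1 is `N#CC[N:5]=[N+:3]=[N-:7].COc1cccc([C:8]#[C:6]C)c1>>COc1cccc(-[c:8]2[n:7][n:3][n:5](CC#N)[c:6]2C)c1`. Here N5-C6 forms and N7-C8 forms. Path 2 is `N#CC[N:5]=[N+:3]=[N-:7].COc1cccc([C:8]#[C:6]C)c1>>COc1cccc(-[c:8]2[n:5](CC#N)[n:3][n:7][c:6]2C)c1`. Here N5-C8 forms and N7-C6 forms.

Two bonds form on each path, and the same five atoms make up the product ring. In the product of path 1, N5 stands next to the methyl-bearing C6, and the aryl-bearing C8 is bonded to N7. In the product of path 2, N5 is bonded to C8, so the cyanomethyl group and the aryl ring stand on neighbouring ring atoms.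

What should this do to the barriers? The forecaster reasoned that N5 closing onto C8 would bring the cyanomethyl arm up against the aryl ring. That contact should push up the barrier of path 2. The forecaster reasoned that the aryl ring could spread out charge developing on C8 in the forming bond to N7. It argued that the methoxy group would reinforce this through the ring, which is mistaken, since a meta methoxy group is not conjugated with C8. The forecaster thought that N7 would gain little at C6 on path 2. The forecaster thought that both effects would point the same way. The forecaster expected that path 1 would have the lower barrier and that a definite gap would separate the two.

Here the level is ωB97M-V/def2-TZVP//B3LYP-D3(BJ)/def2-SVP in the gas phase, energies are told in electronic energy and a barrier is measured from the separated molecules, save where something else is named. The blind forecast that path 1 would have the lower barrier does not hold: the barrier in electronic energy above the separated molecules at ωB97M-V/def2-TZVP//B3LYP-D3(BJ)/def2-SVP in the gas phase on path 1, 20.3 kcal/mol, is higher than that on path 2, 17.2 kcal/mol. As for the gap, the blind forecast of 2.0 kcal/mol for the gap by which path 1 would lie below the other, both barriers taken in electronic energy above the separated molecules at ωB97M-V/def2-TZVP//B3LYP-D3(BJ)/def2-SVP in the gas phase, came out 5.1 kcal/mol too large.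

I fix the result before moving on. The barrier in electronic energy above the separated molecules at ωB97M-V/def2-TZVP//B3LYP-D3(BJ)/def2-SVP in the gas phase of path 2 lies 3.1 kcal/mol below that of path 1. Path 2 is favoured over path 1, of the paths computed.

Do the two products differ in energy? The reaction energy in electronic energy between the separate, relaxed molecules of the two sides at ωB97M-V/def2-TZVP//B3LYP-D3(BJ)/def2-SVP in the gas phase on path 1, -73.8 kcal/mol, and that on path 2, -74.4 kcal/mol, are about the same.

I go on to the transition states. At each one the reacting atoms form a ring of five atoms. Bond orders are Wiberg bond orders in the IAO basis and charges are IAO charges, at B3LYP-D3(BJ)/def2-SVP. The transition state is early in both paths.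

How far have the forming bonds come, and where do the charges on the azide ends stand? The two paths are about the same in the mean share of their change in bond order that the two forming bonds have made, the charge on N5 and the charge on N7, all at the transition state.

Next I ask how evenly the two forming bonds have come along on each path. The synchronicity at the transition state of path 2, 0.88, is smaller than that at the transition state of path 1, 0.96. I stay with path 1 for a moment, where the two bonds are N7-C8 and N5-C6. At the transition state of path 1, N7-C8 and N5-C6 are about equally far along.

Now the alkyne carbons. Path 1 shows a charge of 0.00 e on C6 at the transition state of path 1 and a charge of -0.07 e on C8. Path 2 shows a charge of -0.02 e on C8 at the transition state of path 2 and a charge of -0.03 e on C6.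

I take one more look at the two barriers, this time from the calculation behind the geometries. The barrier in electronic energy above the separated molecules at B3LYP-D3(BJ)/def2-SVP in the gas phase on path 2, 10.8 kcal/mol, is lower than that on path 1, 14.8 kcal/mol.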